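The bonds to be made in `CC[CH:5]=[N+:4]=[N-:8].c1coc(C[C:1]#[CH:9])n1>>CC[C@H:5]1[N:4]=[N:8][C:1](Cc2ncco2)=[CH:9]1` are C5-C9 and N8-C1. As drawn, from left to right, this step is a 1,3-dipolar cycloaddition of a diazo compound to an alkyne. In the diazo compound `CC[CH:5]=[N+:4]=[N-:8]`, C5 carries one hydrogen and an ethyl group and is double-bonded to N4, which bears the formal positive charge; N8, at the end of the chain, bears the formal negative charge. The alkyne `[CH:9]#[C:1]Cc1ncco1` has its triple bond between C9, which carries a hydrogen, and C1, which carries a methylene group. That methylene group links C1 to an oxazole ring, at the ring carbon between oxygen and nitrogen. C5-N4 drops to a single bond, and C9-C1 is a double bond in the product. The product `CC[C@@H:5]1[CH:9]=[C:1](Cc2ncco2)[N:8]=[N:4]1` is neutral and holds a new five-membered ring of C5, N4, N8, C1 and C9, in which C5 is a saturated stereocentre bearing hydrogen and the ethyl group, while C1 and C9 are the alkene carbons bearing the methylene group and hydrogen. Electronic energies in the gas phase, barriers from the complex of the two partners; both levels on geometries from B3LYP-D3(BJ)/def2-SVP. At B3LYP-D3(BJ)/def2-SVP this step's barrier is 14.0 kcal/mol, at B3LYP-D3(BJ)/def2-TZVP 14.9 kcal/mol: a move by +0.9 kcal/mol. The moves of 54 steps computed alike in its class have the median +0.7 kcal/mol; the middle eight tenths reach from 0.0 kcal/mol to +1.2 kcal/mol: this step lies inside that span. For a next step computed alike expect the barrier at B3LYP-D3(BJ)/def2-TZVP within 0.7 kcal/mol of its barrier at B3LYP-D3(BJ)/def2-SVP plus the class's median: for eight of ten or more of the counted steps the allowance was enough. Before anything is added, this step's two barriers stand 0.9 kcal/mol apart; the sum with the median is 14.7 kcal/mol, 0.2 kcal/mol the distance left: within the allowance. The 54 steps counted include this step.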